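Bonds to make, reading from `c1ccc([N+:6](=[CH2:2])[O-:7])cc1.CO[CH:9]=[CH2:4]>>CO[C@H:9]1[CH2:2][N:6](c2ccccc2)[O:7][CH2:4]1`: C2-C9 and O7-C4 form. As drawn, from left to right, this step is a 1,3-dipolar cycloaddition of a nitrone to an alkene. No bond is drawn as breaking; C2-N6 drops to a single bond, and C9-C4 drops to a single bond. The first molecule is the nitrone: C2 is a methylene end doubly bonded to N6, N6 carries the formal positive charge and a phenyl group, and O7 carries the formal negative charge. The second is methyl vinyl ether, with C4 as its methylene end and C9 as the alkene carbon holding the methoxy group and one hydrogen. Note to self: C2 pairs with the methoxy-bearing C9, and O7 pairs with the unsubstituted end C4. The product is an isoxazolidine, a five-membered ring of C9, C2, N6, O7 and C4 with no formal charges, and C9 is a stereocentre as drawn. At the saddle point the reacting atoms form a ring of five atoms, and the transition state is endo, with methoxy as the reference group. The zero of every barrier is the separated molecules; the barriers told here are electronic energies, all at B3LYP-D3(BJ)/def2-SVP; a solvent model enters by single points alone, on the geometries optimised in the gas phase. For this step the calculation gives a barrier of 9.8 kcal/mol in the gas phase and of 11.2 kcal/mol in a conductor-like polarizable continuum model of toluene: the change of medium shifts the barrier by +1.4 kcal/mol. Among the steps counted for the class, 489 in all, a median shift of +1.6 kcal/mol is found, and a span of +0.9 kcal/mol to +2.4 kcal/mol for eight of ten; this step belongs to those counted and lies within that span. As for a further step of this class, the class's rule gives that step's barrier in the conductor-like model of toluene as the one in the gas phase plus 1.6 kcal/mol, the margin being 0.8 kcal/mol, the span's greatest distance from the median; the margin is as wide as the shift scatters in the class and says nothing of a model's accuracy. Taking this step as the case, 9.8 kcal/mol plus 1.6 kcal/mol is 11.4 kcal/mol, and the calculation in the conductor-like model of toluene has 11.2 kcal/mol; the two lie 0.2 kcal/mol apart, inside the margin; without the 1.6 kcal/mol of the rule the gap is 1.4 kcal/mol.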